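Look at the step as drawn: `O=[C:8]1[CH:9]=[C:5](Cl)[C@H:6]1C(F)F>>O=[C:8]=[CH:9]/[C:5](Cl)=[CH:6]/C(F)F`. What sits on the reacting atoms? C8 carries the carbonyl oxygen, C5 carries the chlorine, C6 carries a hydrogen and the difluoromethyl group, and C9 carries a hydrogen. The left-hand structure has a ring of four carbons. Which bonds have to change? C8-C6 breaks, and the ring is gone. C8-C9 rises to a double bond, which leaves C8 with two double bonds, one to oxygen and one to C9. C5-C6 rises to a double bond as well, and C9-C5 drops to a single bond.

The step drawn here, read from left to right, is an electrocyclic ring opening of a cyclobutenone to a vinylketene.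

Where does the geometry come from? The saddle point and the minima on both sides were optimised at B3LYP-D3(BJ)/def2-SVP, and each other level you meet here is a single point on those geometries. Two questions are open. How high is the barrier, and how far does its number differ from level to level?

What follows is electronic energy at B3LYP-D3(BJ)/def2-SVP in the gas phase wherever nothing else is named, with each barrier counted from the reactant at its lowest located minimum. On the geometry's own level, the calculation gives a 23.7 kcal/mol barrier in electronic energy above the reactant at its lowest located minimum at B3LYP-D3(BJ)/def2-SVP in the gas phase. What of the two sides of the step? For them you have a reaction energy of -3.6 kcal/mol in electronic energy between the separate, relaxed molecules of the two sides at B3LYP-D3(BJ)/def2-SVP in the gas phase.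

Now stay with the same basis set. What do you get? The barrier comes out as a 23.8 kcal/mol barrier in electronic energy above the reactant at its lowest located minimum at B3LYP/def2-SVP//B3LYP-D3(BJ)/def2-SVP in the gas phase. The two sides stand at a reaction energy of -3.8 kcal/mol in electronic energy between the separate, relaxed molecules of the two sides at B3LYP/def2-SVP//B3LYP-D3(BJ)/def2-SVP in the gas phase. At B3LYP-D3(BJ)/def2-SVP, in electronic energy, the D3(BJ) dispersion term moves the barrier, counted from the reactant at its lowest located minimum, by 0.0 kcal/mol, which counts as about the same.

Next, try another level. Its single point brings a 26.8 kcal/mol barrier in electronic energy above the reactant at its lowest located minimum at PBE0-D3(BJ)/def2-SVP//B3LYP-D3(BJ)/def2-SVP in the gas phase. For the two sides, you read a reaction energy of 1.3 kcal/mol in electronic energy between the separate, relaxed molecules of the two sides at PBE0-D3(BJ)/def2-SVP//B3LYP-D3(BJ)/def2-SVP in the gas phase. In electronic energy in the gas phase, the change from B3LYP-D3(BJ)/def2-SVP to PBE0-D3(BJ)/def2-SVP//B3LYP-D3(BJ)/def2-SVP raises the barrier, counted from the reactant at its lowest located minimum, by 3.1 kcal/mol.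

And with another basis set? There you find a 26.1 kcal/mol barrier in electronic energy above the reactant at its lowest located minimum at M06-2X/6-311+G(d,p)//B3LYP-D3(BJ)/def2-SVP in the gas phase. The two sides come to a reaction energy of -2.7 kcal/mol in electronic energy between the separate, relaxed molecules of the two sides at M06-2X/6-311+G(d,p)//B3LYP-D3(BJ)/def2-SVP in the gas phase. In electronic energy in the gas phase, the change from B3LYP-D3(BJ)/def2-SVP to M06-2X/6-311+G(d,p)//B3LYP-D3(BJ)/def2-SVP raises the barrier, counted from the reactant at its lowest located minimum, by 2.4 kcal/mol.

One level remains. Its single point brings a 26.5 kcal/mol barrier in electronic energy above the reactant at its lowest located minimum at ωB97M-V/def2-TZVP//B3LYP-D3(BJ)/def2-SVP in the gas phase. The two sides stand at a reaction energy of -1.6 kcal/mol in electronic energy between the separate, relaxed molecules of the two sides at ωB97M-V/def2-TZVP//B3LYP-D3(BJ)/def2-SVP in the gas phase. In electronic energy in the gas phase, the change from B3LYP-D3(BJ)/def2-SVP to ωB97M-V/def2-TZVP//B3LYP-D3(BJ)/def2-SVP raises the barrier, counted from the reactant at its lowest located minimum, by 2.8 kcal/mol.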